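In `O=[c:4]1[o:3][c:9](-c2ccncc2)[n:1][s:2]1>>O=[C:4]=[O:3].c1cc([C:9]#[N+:1][S-:2])ccn1`, the bonds that have to be broken are C9-O3 and S2-C4, and no bond has to be made between atoms that are unbonded in the reactant. The step drawn here, read from left to right, is a loss of carbon dioxide from a 1,3,4-oxathiazol-2-one to a nitrile sulfide.

The reactant `O=[c:4]1[o:3][c:9](-c2ccncc2)[n:1][s:2]1` is a ring of five atoms, running from S2 to N1, C9, O3 and C4 and back to S2. C4 stands between S2 and O3 and bears a carbonyl oxygen outside the ring, an atom without a label. C9 stands between N1 and O3 and bears a pyridine ring, joined through the carbon opposite the pyridine nitrogen. N1 and S2 bear no substituent, and the five-membered ring carries no hydrogen. The reactant is drawn without formal charges. C9-O3 and S2-C4 are the two ring bonds that are lost. Cutting these two bonds divides the ring into two pieces: one holds C4 and O3 with the carbonyl oxygen, and the other holds C9, N1 and S2 with the pyridine ring. The link between nitrogen and sulfur stays in place. C4-O3 rises to a double bond, so that C4 in `O=C=O` bears two double bonds to oxygen. In `[S-:2][N+:1]#[C:9]c1ccncc1`, C9-N1 is drawn as a triple bond, N1 carries a positive formal charge, and S2 is the chain end with a negative formal charge. The pyridine ring is drawn alike on both sides of the reaction.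

Barriers from the reactant at its lowest located minimum, in electronic energy, in the gas phase, on geometries optimised at B3LYP-D3(BJ)/def2-SVP. From B3LYP-D3(BJ)/def2-SVP to B3LYP-D3(BJ)/def2-TZVP this step's barrier goes from 34.8 kcal/mol to 34.4 kcal/mol: by -0.4 kcal/mol. In its class, 97 steps computed alike, the same change comes to -0.6 kcal/mol in the median and to between -0.8 kcal/mol and -0.3 kcal/mol in eight of ten: this step lies inside that span. In eight of ten or more of these steps the class's median, added to the barrier at B3LYP-D3(BJ)/def2-SVP, gave the barrier at B3LYP-D3(BJ)/def2-TZVP to within 0.3 kcal/mol: on a next step of the class computed alike allow for that much. Held against this step: the sum, 34.2 kcal/mol, lies 0.2 kcal/mol from the barrier at B3LYP-D3(BJ)/def2-TZVP, 34.4 kcal/mol: inside the allowance. B3LYP-D3(BJ)/def2-TZVP puts this step's barrier too low: on the same geometries ωB97M-V/def2-TZVP gives 43.1 kcal/mol.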